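The bonds that change can be read from the drawn reaction `[H]/N=[C:7]1\CC(=C)[NH:8]1.[H][H]>>[H]/N=[CH:7]\CC(=C)[NH2:8]`. A four-membered ring holds a ring nitrogen, an exocyclic imine carbon, a methylene group and a carbon bearing an exocyclic methylene; the partner is dihydrogen. C7-Ha forms, N8-Hb forms, Hb-Ha breaks and N8-C7 breaks, so the ring opens to a chain with an aldimine end and an enamine end. In the calculation, the reactant end of the path is one complex in which the two partners lie side by side.

In the order reactant end of the path, transition state, product end, the bonds that change have these Wiberg orders (IAO basis, at B3LYP-D3(BJ)/def2-SVP): C7-Ha 0.00, 0.34, 0.92; N8-Hb 0.00, 0.54, 0.92; Hb-Ha 1.00, 0.26, 0.00; N8-C7 1.10, 0.79, 0.01. Hb-Ha is the only bond of dihydrogen, and N8-C7 is the ring bond between the amine nitrogen and the imine carbon; of the bonds that form or break, Hb-Ha, which breaks, has come furthest at the transition state, 74% of its change in bond order, and N8-C7, which breaks, least, 29%.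

Atom by atom, the IAO charge, at B3LYP-D3(BJ)/def2-SVP, in e at the reactant end of the path, the transition state, the product end: Ha 0.00, -0.29, 0.13; Hb 0.00, 0.24, 0.26; N8 -0.30, -0.31, -0.49; C7 0.27, 0.26, 0.06. Ha is the hydrogen that ends on the imine carbon C7, next to the methylene group of the chain, and the computed path shows that Ha is more negative at the transition state than at either end of the path: by 0.29 e than at the reactant end, by 0.42 e than at the product end. Hb is the other hydrogen of dihydrogen, the one that ends on the nitrogen N8 of the enamine's amino group; among the named atoms Hb has become more positive by 0.24 e on the way to the transition state, more than any other. Taken together, the named atoms bear more charge, whatever its sign, at the transition state than at either end of the path. Reactant end of the path, transition state, product end: in that order, the sum of the Wiberg orders of the changing bonds that end at one atom: Ha (C7-Ha and Hb-Ha): 1.00, 0.60, 0.92, the transition state's the lowest of the three; Hb (N8-Hb and Hb-Ha): 1.00, 0.80, 0.92, the transition state's the lowest of the three. Of every 100 named atoms, in the steps computed for this set as this one was, that have two or more changing bonds and are more negative at the transition state than at either end of the path, the sum of these bonds' orders is lowest at the transition state, by 0.10 or more against both ends, in 95, neither lowest nor highest by that much in 5, and highest in 0; Ha is one of the 95 with the lowest sum at the transition state.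

For the four-membered ring of reacting atoms at the transition state, the calculation gives a 75.4 kcal/mol barrier in electronic energy above the separated molecules at ωB97M-V/def2-TZVP//B3LYP-D3(BJ)/def2-SVP in the gas phase.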